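The forecaster pictured one molecule as a dipole made of nitrogen alone and the other as an alkyne polarized by its methoxy group. Let us write the step on the board and read it slowly: `COC(=O)[N-:5]/[N+:1](C)=[N:3]/C.CO[C:9]#[C:4]C>>COC(=O)[N:5]1[N:1](C)[N:3](C)[C:4](C)=[C:9]1OC`. The step drawn here, read from left to right, is a 1,3-dipolar cycloaddition of an azimine to an alkyne. Partner A is `C/[N:3]=[N+:1](\C)[N-:5]C(=O)OC`, which bears N1, N3 and N5, and partner B is `C[C:4]#[C:9]OC`, which bears C4 and C9.

We start with what the drawing tells us. In partner A, N1 stands in the middle of the nitrogen chain, carries a methyl group and bears the formal positive charge. N5 bears the formal negative charge and the methoxycarbonyl group, and N3 carries a methyl group. In partner B, C9 bears the methoxy group and C4 bears a methyl group. Two bonds form, N3-C4 and N5-C9, and the product is a five-membered ring of N1, N3, C4, C9 and N5. In that ring C4-C9 drops to a double bond and N3-N1 drops to a single bond.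

Now we take up the forecaster's reasoning, one question at a time. The forecaster reasoned that C9 would be the electrophilic carbon of the alkyne, with C4 as its electron-rich end. The forecaster judged both partners to be rich in electrons. It reasoned that this mismatch would leave no single frontier pair in charge of the approach. It expected the barrier to stand above that of a well-matched dipole and an electron-poor alkyne. It also expected the large energy release on forming a neutral ring to hold that barrier in check. The forecaster inferred one value for the barrier from these two pulls.

The forecaster reasoned that N5 and C9 would be the most polarized pairing of ends. It expected that pairing to run ahead, so N5-C9 should be the shorter distance at the saddle point. It expected N3-C4 to lag, with the longer distance of the two. The forecaster judged that both distances would stay well beyond bonding values. It concluded that the transition state would be early.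

With those expectations on the board, we turn to the calculation. Energies are given in electronic energy at ωB97M-V/def2-TZVP//B3LYP-D3(BJ)/def2-SVP in the gas phase, unless something else is named, and a barrier is counted from the separated molecules. The path runs in one stage. For this step the calculation gives a barrier in electronic energy above the separated molecules at ωB97M-V/def2-TZVP//B3LYP-D3(BJ)/def2-SVP in the gas phase that comes to 12.9 kcal/mol. The blind forecast of 17.0 kcal/mol for the barrier in electronic energy above the separated molecules at ωB97M-V/def2-TZVP//B3LYP-D3(BJ)/def2-SVP in the gas phase lies 4.1 kcal/mol over the calculated value. Across the whole step we write down a -69.7 kcal/mol reaction energy in electronic energy between the separate, relaxed molecules of the two sides at ωB97M-V/def2-TZVP//B3LYP-D3(BJ)/def2-SVP in the gas phase.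

Next we draw the saddle point itself and mark the two new bonds. On the side of the methyl-bearing carbon, the optimised structure has an N3-C4 distance of 2.17 Å at the transition state. The forecast of 2.40 Å for N3-C4 is 0.23 Å longer than the calculated value. On the side of the carbon with the methoxy group, we mark an N5-C9 distance of 2.31 Å. The forecast of 2.10 Å for N5-C9 is 0.21 Å shorter than the calculated value. The guess that N5-C9 would run ahead does not hold: N3-C4 is the shorter of the two distances. For scale, we write beside them the finished ring, with an N3-C4 distance of 1.42 Å at the product end of the path and an N5-C9 distance of 1.45 Å.

The bond orders are of Wiberg's kind, in the IAO basis and the charges are IAO charges, at B3LYP-D3(BJ)/def2-SVP. With that settled, how much charge has crossed between the partners, and how far have the bonds come? On the charges, partner A has taken up 0.06 e of charge at the transition state, and partner B has given up 0.06 e of charge at the transition state. In the bonds that the partners bring with them, we read a C4-C9 bond order of 2.31 at the transition state, an N3-N1 bond order of 1.36 and an N1-N5 bond order of 1.21. Between the partners, the new contacts carry an N3-C4 bond order of 0.32 and an N5-C9 bond order of 0.24. N3-C4 has covered 30% of the way to its product bond order, and N5-C9 has covered 24% of the way to its product bond order. On average the two forming bonds stand at 27% of their change in bond order, and the pair comes with a synchronicity of 0.89 at the transition state. On the look of the transition state, the blind forecast that the transition state would be early holds: the saddle point is early.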